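`FC(F)[C:8]1=[CH:6][C:9](=[O:10])[C:4](=[O:7])[O:2]1>>FC(F)[C:8]([CH:6]=[C:9]=[O:10])=[O:2].[C-:4]#[O+:7]`

`c1cc([C:8]2=[CH:6][C:9](=[O:10])[C:4](=[O:7])[O:2]2)ccn1>>c1cc([C:8]([CH:6]=[C:9]=[O:10])=[O:2])ccn1.[C-:4]#[O+:7]`

Read from left to right, both reactions drawn here are of one class: each is a loss of carbon monoxide from a furan-2,3-dione to an alpha-oxoketene.

Both the difluoromethyl member and the 4-pyridyl member start from the same five-membered ring, made of O2, C4, C9, C6 and C8. In this ring C4 and C9 are adjacent carbonyl carbons, C4 bearing O7 and C9 bearing O10, while C6 carries one hydrogen and is doubly bonded to C8. Two bonds break in each reaction, O2-C4 and C4-C9, and the drawing shows no new bond between atoms that were apart. C4 leaves the ring with O7 as carbon monoxide, and C4-O7 rises to a triple bond. The remaining chain runs O2, C8, C6, C9, O10: O2-C8 rises to a double bond, C6-C8 drops to a single bond, and C9-C6 rises to a double bond. C8 becomes a ketone carbon and C9 the central carbon of a ketene unit. The one group that is changed stands on C8. The difluoromethyl member has there a carbon bearing two fluorines and one hydrogen; the 4-pyridyl member has a six-membered ring with one nitrogen, attached through the carbon opposite that nitrogen. C8 is an end of neither breaking bond and sits next to O2, an end of O2-C4. Each alpha-oxoketene keeps its group on C8.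

Each structure is the one optimised at B3LYP-D3(BJ)/def2-SVP, whatever the level of its energy; for either member a barrier is the height above the reactant at its lowest located minimum; the barriers are given in electronic energy, in the gas phase; a gap is called only where it is larger than 1.0 kcal/mol. The difluoromethyl member comes to a barrier of 23.9 kcal/mol at B3LYP-D3(BJ)/def2-SVP, the 4-pyridyl member to one of 27.6 kcal/mol: the difluoromethyl member has the lower barrier, by 3.7 kcal/mol. At ωB97M-V/def2-TZVP the calculation gives 24.6 kcal/mol for the difluoromethyl member and 27.4 kcal/mol for the 4-pyridyl member, a gap of 2.8 kcal/mol with the difluoromethyl member as the lower. The difluoromethyl member's barrier moves by +0.7 kcal/mol from B3LYP-D3(BJ)/def2-SVP to ωB97M-V/def2-TZVP, the 4-pyridyl member's by -0.2 kcal/mol; the gap, the 4-pyridyl member's barrier less the difluoromethyl member's, goes from +3.7 kcal/mol to +2.8 kcal/mol: a move of 0.9 kcal/mol. For the 345 pairs counted in this class, which 238 reactions make up, a gap moves by 0.5 kcal/mol in the median where a barrier moves by 0.7 kcal/mol (sizes alone), and by 1.9 kcal/mol or less in eight pairs of ten; of the 196 pairs whose gap is called at B3LYP-D3(BJ)/def2-SVP, the order at ωB97M-V/def2-TZVP is the same in 171, the reverse in 2 and too close to call in 23; this pair is among those counted. If a further pair of this class is in question, the estimate of the gap at ωB97M-V/def2-TZVP is the gap at B3LYP-D3(BJ)/def2-SVP, to within 1.9 kcal/mol in eight cases of ten; against a gap's 0.5 kcal/mol, a barrier's own median move is 0.7 kcal/mol: more, but not twice as much; what is counted is what the change of level does to a pair's gap, not the error of either level. Worked on this pair: a move of 0.9 kcal/mol, within the allowance of 1.9 kcal/mol; the difluoromethyl member has the lower barrier at B3LYP-D3(BJ)/def2-SVP and at ωB97M-V/def2-TZVP alike: the order holds.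

How often such an estimate holds was counted on some computed cases of the class; for further cases it may hold less often.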